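In `C/[N+:7]([CH2-:5])=[CH:1]/C#N.FC(F)(F)[C:4]#[CH:9]>>C[N:7]1[CH2:5][C:4](C(F)(F)F)=[CH:9][C@H:1]1C#N`, two bonds have to be made, C1-C9 and C5-C4. As drawn, from left to right, this step is a 1,3-dipolar cycloaddition of an azomethine ylide to an alkyne. The ylide, `C/[N+:7]([CH2-:5])=[CH:1]/C#N`, offers three reacting atoms in a row: C5, N7 and C1. C5 is a methylene end with two hydrogens and the formal negative charge. N7, in the middle, carries a methyl group and the formal positive charge, and it is joined to C5 by a single bond and to C1 by a double bond. C1 carries one hydrogen and a cyano group. The alkyne, `FC(F)(F)[C:4]#[CH:9]`, has its triple bond between C4 and C9. C4 carries a trifluoromethyl group, and C9, the terminal carbon, carries a hydrogen. Each partner has two different ends, and the drawing pairs them in one particular way: C1, the end with the cyano group, is joined to C9, the end with the hydrogen, and the methylene end C5 is joined to C4, the carbon with the trifluoromethyl group. C9-C4 is drawn as a triple bond on the left and as a double bond on the right. The carbon-nitrogen double bond of the ylide is drawn as a single bond on the right, and the formal charges on C5 and N7 are gone. Every atom of the two molecules ends up in `C[N:7]1[CH2:5][C:4](C(F)(F)F)=[CH:9][C@H:1]1C#N`. What is new there is a five-membered ring of N7, C5, C4, C9 and C1, whose one double bond lies between C4 and C9, and C1 now bears its hydrogen and cyano group as a drawn stereocentre. Both barriers are electronic energies in the gas phase, counted from the complex of the two partners, on geometries from B3LYP-D3(BJ)/def2-SVP. At M06-2X/def2-TZVP the saddle point lies 1.9 kcal/mol below the separated molecules and above the complex to which they first bind, 6.7 kcal/mol below them: the barriers here count from that complex. At M06-2X/def2-TZVP this step's barrier is 4.8 kcal/mol, at ωB97M-V/def2-TZVP 4.6 kcal/mol: a move by -0.2 kcal/mol. In its class, 137 steps computed alike, the same change comes to -0.5 kcal/mol in the median and to between -0.9 kcal/mol and -0.2 kcal/mol in eight of ten: this step lies at the upper edge of that span. The barrier at M06-2X/def2-TZVP with the class's median added came within 0.4 kcal/mol of the barrier at ωB97M-V/def2-TZVP in eight of ten or more of these steps: allow for as much on a next step of the class. For this step the sum is 4.3 kcal/mol and the barrier at ωB97M-V/def2-TZVP 4.6 kcal/mol: 0.3 kcal/mol apart, within the allowance; taken as it is, the barrier at M06-2X/def2-TZVP misses that at ωB97M-V/def2-TZVP by 0.2 kcal/mol; this step is one of the 137 steps counted.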